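In the reactant `CC(C)C/[CH:4]=[CH:1]/[CH2:7][N:5]=[N+:2]=[N-:3]`, an isobutyl group sits on C4, which also carries one hydrogen and is doubly bonded to C1. C1 carries one hydrogen and is singly bonded to the methylene carbon C7, and C7 bears the azide group through its nitrogen N5. Along the azide, N5 is joined to the central nitrogen N2, and N2 to the terminal nitrogen N3. The double bond between C4 and C1 is drawn trans. The product as drawn is `CC(C)C[C@@H:4]([CH:1]=[CH2:7])[N:3]=[N+:2]=[N-:5]`. As drawn, from left to right, this step is a [3,3]-sigmatropic shift of an allylic azide (Winstein rearrangement). The six reacting atoms form one open chain in the reactant, running N3, N2, N5, C7, C1, C4, with N3 and C4 at its two ends. The isobutyl group stands outside this chain. The N3-C4 bond forms between the two ends of the chain, and the N5-C7 bond breaks in the same step. C7-C1 rises to a double bond, and C1-C4 drops to a single bond. N2-N3 and N5-N2 are drawn as double bonds on both sides of the arrow. The formal positive charge stands on N2 on both sides, and the formal negative charge stands on N3 in the reactant and on N5 in the product. New in the product is the vinyl group on C4, made up of C1 and C7, and the azide group attached through N3. C4 now bears the isobutyl group, one hydrogen, C1 and N3, and it is the one stereocentre of the two structures, drawn with a single configuration. N5 is now the terminal nitrogen of the azide.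

Both barriers are electronic energies in the gas phase, counted from the reactant at its lowest located minimum, on geometries from B3LYP-D3(BJ)/def2-SVP. This step's barrier is 26.6 kcal/mol at B3LYP/def2-SVP and 23.9 kcal/mol at B3LYP-D3(BJ)/def2-SVP: it moves by -2.7 kcal/mol. Its class, 46 steps computed alike, has a median of -2.7 kcal/mol for that change, with eight of ten from -2.9 kcal/mol to -2.3 kcal/mol: this step lies inside that span. In eight of ten or more of these steps the class's median, added to the barrier at B3LYP/def2-SVP, gave the barrier at B3LYP-D3(BJ)/def2-SVP to within 0.4 kcal/mol: on a next step of the class computed alike allow for that much. For this step the sum is 23.9 kcal/mol and the barrier at B3LYP-D3(BJ)/def2-SVP 23.9 kcal/mol: 0.0 kcal/mol apart, within the allowance; taken as it is, the barrier at B3LYP/def2-SVP misses that at B3LYP-D3(BJ)/def2-SVP by 2.7 kcal/mol; this step is one of the 46 steps counted.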